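`O=[C:1]=[CH:2]Cl.CC(C)=[C:8]=[O:3]`

What does exchanging the chlorine on C2 of a haloketene for fluorine do to the barrier of its cycloaddition with dimethylketene?

In the chloro member the ketene `O=[C:1]=[CH:2]Cl` carries chlorine and one hydrogen on C2, its terminal carbon. C1, its central carbon, is bonded to C2 and to the ketene oxygen. The partner `CC(C)=[C:8]=[O:3]` has two methyl groups on the carbon next to C8, and O3 is its carbonyl oxygen. Two bonds must form, C2-C8 and C1-O3. The product `CC(C)=[C:8]1[O:3][C:1](=O)[C@@H:2]1Cl` holds a four-membered ring that keeps the halogen. The fluoro member starts from `O=[C:1]=[CH:2]F` and ends in `CC(C)=[C:8]1[O:3][C:1](=O)[C@H:2]1F`, with every other group as before. The one change therefore stands on C2, an atom that gains a bond, and next to C1, which gains one as well.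

The forecaster reasoned that fluorine would deplete the acceptor orbital at C1 more than chlorine and ease the contact with O3. The forecaster thought that rehybridizing C2 would cost less with fluorine on it. The forecaster concluded that the fluoro member would have the lower barrier. It reasoned that both halogens would activate the ketene in the same direction, and that this would limit the gap.

The level is ωB97M-V/def2-TZVP//B3LYP-D3(BJ)/def2-SVP in the gas phase and the energies are given in electronic energy, unless something else is named; a barrier is counted from the separated molecules. For the two barriers, the blind forecast that the fluoro member would have the lower barrier holds: the barrier in electronic energy above the separated molecules at ωB97M-V/def2-TZVP//B3LYP-D3(BJ)/def2-SVP in the gas phase for the chloro member, 19.3 kcal/mol, is higher than that for the fluoro member, 14.1 kcal/mol. Between the members, the barrier in electronic energy above the separated molecules at ωB97M-V/def2-TZVP//B3LYP-D3(BJ)/def2-SVP in the gas phase of the chloro member lies 5.2 kcal/mol above that of the fluoro member. The blind forecast of 2.0 kcal/mol for the gap by which the fluoro member would lie below the other, both barriers taken in electronic energy above the separated molecules at ωB97M-V/def2-TZVP//B3LYP-D3(BJ)/def2-SVP in the gas phase, came out 3.2 kcal/mol too small.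

What remains is a look at each transition state, atom by atom. The charges are IAO charges and the bond orders are of Wiberg's kind, in the IAO basis, at B3LYP-D3(BJ)/def2-SVP. At C2 itself, the charge on C2 at the transition state of the chloro member, -0.30 e, is more negative than that at the transition state of the fluoro member, -0.01 e. Next door at C1, the charge on C1 at the transition state of the fluoro member, 0.47 e, is more negative than that at the transition state of the chloro member, 0.50 e.

The two new bonds are C2-C8, on the halogen-bearing carbon, and C1-O3. At the transition state of the chloro member, C2-C8 is further along than C1-O3, and at the transition state of the fluoro member, C2-C8 is further along than C1-O3. The transition state is early in both members. The two members are about the same in the mean share of their change in bond order that the two forming bonds have made, the charge on C8, the charge on O3 and the synchronicity, all at the transition state.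

On the product side, the reaction energy in electronic energy between the separate, relaxed molecules of the two sides at ωB97M-V/def2-TZVP//B3LYP-D3(BJ)/def2-SVP in the gas phase for the chloro member, -37.7 kcal/mol, is higher than that for the fluoro member, -44.4 kcal/mol. A last look at the barriers completes the answer: the barrier in electronic energy above the separated molecules at B3LYP-D3(BJ)/def2-SVP in the gas phase for the fluoro member, 11.9 kcal/mol, is lower than that for the chloro member, 16.5 kcal/mol.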